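The forecaster was shown the two structures, the bonds that change, the level and the medium, and it saw no number of the calculation: no distance, no charge and no energy. The step in view is `CC(=O)[CH:9]=[N+:5]=[N-:6].FC(F)(F)c1ccc(C[C:4]#[CH:2])cc1>>CC(=O)[C@@H:9]1[N:5]=[N:6][CH:2]=[C:4]1Cc1ccc(C(F)(F)F)cc1`. The step drawn here, read from left to right, is a 1,3-dipolar cycloaddition of a diazo compound to an alkyne. Partner A is `CC(=O)[CH:9]=[N+:5]=[N-:6]`, which bears N5, N6 and C9, and partner B is `[CH:2]#[C:4]Cc1ccc(C(F)(F)F)cc1`, which bears C2 and C4.

In partner A the chain of C9, N5 and N6 carries the acetyl group on C9, and C9 also bears one hydrogen. In partner B the triple bond joins C2, the terminal carbon with its hydrogen, to C4, which carries a methylene group linked to a benzene ring with a trifluoromethyl group para to it. C9-C4 forms and N6-C2 forms, so a five-membered ring closes from C9, N5, N6, C2 and C4. C9-N5 drops to a single bond. In the drawn product N5 and N6 stand joined by a double bond, and so do C2 and C4; the acetyl group stays on C9, now a ring carbon with its hydrogen, and the benzyl arm stays on C4.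

From these structures the forecaster reasoned toward a barrier, two lengths and the position of the transition state. The forecaster reasoned that an alkyne with no conjugating or withdrawing group would offer no especially favourable orbital overlap. The barrier was expected to pay for that, counted from the complex of the two partners. C9 was expected to act as the nucleophilic end of the dipole. It should engage C4, which the forecaster thought the more polarizable alkyne carbon. The forecaster concluded that this contact would be the more advanced one at the saddle point. N6 should reach C2 later, and that bond should be the longer of the two at the saddle point. The forecaster judged that forming two sigma bonds from a pi bond and the dipole would make the step strongly exothermic. It concluded that the transition state should therefore lie on the early side of the path. The ring was expected to be still wide open there.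

Turning to the calculation, the saddle point has a single imaginary frequency of 488i cm-1, and the path runs in one stage. The two new contacts can now be read one at a time. The carbon-carbon pair in the ring shows C9-C4 at 1.50 Å at the product end of the path and C9-C4 at 2.27 Å at the transition state. The forecast of 2.22 Å for C9-C4 came out 0.05 Å too short, which counts as a hit. The nitrogen-carbon pair shows N6-C2 at 1.42 Å at the product end of the path and N6-C2 at 2.18 Å at the transition state. The forecast of 2.50 Å for N6-C2 came out 0.32 Å too long. The motion across the saddle point can be split between the two contacts. C9-C4 makes up 58% of the stretching of the two forming bonds in the imaginary mode, and N6-C2 makes up 42% of the stretching of the two forming bonds in the imaginary mode.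

How far have the new bonds come? The bond orders are of Wiberg's kind, in the IAO basis and the charges are IAO charges, at B3LYP-D3(BJ)/def2-SVP. The bond order of C9-C4 at the transition state, 0.29, and that of N6-C2, 0.32, are about the same. C9-C4 and N6-C2 are about equally far along at the transition state. On average the two forming bonds stand at 29% of their change in bond order at the transition state, and the calculation assigns a synchronicity of 0.99 at the transition state. The blind forecast that the transition state would be early holds: the transition state is early.

The bonds inside the two partners are read at the same point, where the structure holds a bond order of 1.25 for C9-N5 at the transition state, a bond order of 2.51 for C4-C2 and a bond order of 2.28 for N5-N6. Charge between the partners is the next question. Partner A has given up 0.04 e of charge at the transition state, and partner B has taken up 0.04 e of charge at the transition state. The frontier orbitals of the separate molecules come next. Partner A has the HOMO of partner A at -6.9 eV at B3LYP-D3(BJ)/def2-SVP and the LUMO of partner A at -2.2 eV at B3LYP-D3(BJ)/def2-SVP. Partner B has the HOMO of partner B at -7.3 eV at B3LYP-D3(BJ)/def2-SVP and the LUMO of partner B at -1.1 eV at B3LYP-D3(BJ)/def2-SVP. The gap from the HOMO of partner B to the LUMO of partner A at B3LYP-D3(BJ)/def2-SVP, 5.1 eV, is smaller than the gap from the HOMO of partner A to the LUMO of partner B at B3LYP-D3(BJ)/def2-SVP, 5.8 eV.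

The remaining question is the energy. Unless something else is named, an energy here is an electronic energy at ωB97M-V/def2-TZVP on geometries from B3LYP-D3(BJ)/def2-SVP in the gas phase and a barrier is counted from the complex of the two partners. The whole step carries a -43.1 kcal/mol reaction energy in electronic energy between the minima at the two ends of the path at ωB97M-V/def2-TZVP//B3LYP-D3(BJ)/def2-SVP in the gas phase. The barrier, counted from the complex of the two partners, moves by 0.5 kcal/mol on the way from the gas phase into the SMD (solvation model based on density) continuum model of acetonitrile, at B3LYP-D3(BJ)/def2-SVP, in electronic energy: the two values count as about the same. One set of structures, the saddle point and the minima on both sides as optimised at B3LYP-D3(BJ)/def2-SVP, gives a barrier in electronic energy above the complex of the two partners in the gas phase of 21.6 kcal/mol at B3LYP-D3(BJ)/def2-SVP, 23.6 kcal/mol at B3LYP-D3(BJ)/def2-TZVP, 26.5 kcal/mol at M06-2X/def2-TZVP, 22.1 kcal/mol at PBE0-D3(BJ)/def2-TZVP and 24.7 kcal/mol at ωB97M-V/def2-TZVP. The blind forecast of 22.0 kcal/mol for the barrier in electronic energy above the complex of the two partners at ωB97M-V/def2-TZVP//B3LYP-D3(BJ)/def2-SVP in the gas phase came out 2.7 kcal/mol too low.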